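The first molecule, `[O-:9][N+:2]#[C:7]Cl`, is a linear unit of three atoms, C7, N2 and O9, with a chlorine atom on C7, a formal positive charge on N2 and a formal negative charge on O9. The second molecule, `O=C1[CH:6]=[CH:4]C(=O)C(F)=C1`, is a six-membered ring with two carbonyl groups. C4 and C6 are joined by a double bond, each carries one hydrogen, and each stands next to one of the carbonyl carbons. The fluorine sits on the other double bond of the ring, across the carbonyl groups from C4 and C6. In the product `O=C1C(F)=CC(=O)[C@H:6]2[O:9][N:2]=[C:7](Cl)[C@@H:4]12` the bond C7-C4 forms and the bond O9-C6 forms, so a five-membered ring is fused to the six-membered one. C7-N2 drops to a double bond and C4-C6 drops to a single bond.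

The forecaster reasoned that a double bond flanked by two carbonyl groups should be a willing partner for this three-atom unit. It thought that the chlorine on C7 would take something from the reactivity of that unit, and that the remote fluorine should matter hardly at all. The forecaster concluded that the climb would sit at the easy end of what additions of this kind usually ask. For the reaction energy the forecaster argued that two pi bonds would be traded for two sigma bonds with a clear release of energy. It expected the lost conjugation with the carbonyl groups and the weak nitrogen-oxygen link to temper that release.

A convention is needed at this point: the level is ωB97M-V/def2-TZVP//B3LYP-D3(BJ)/def2-SVP in the gas phase and the energies are given in electronic energy, unless something else is named; a barrier is counted from the separated molecules. For the saddle point, whose reacting atoms form a ring of five, the calculation finds a barrier of 6.2 kcal/mol in electronic energy above the separated molecules at ωB97M-V/def2-TZVP//B3LYP-D3(BJ)/def2-SVP in the gas phase. The blind forecast of 11.0 kcal/mol for the barrier in electronic energy above the separated molecules at ωB97M-V/def2-TZVP//B3LYP-D3(BJ)/def2-SVP in the gas phase was 4.8 kcal/mol too high. The product side comes out with a -50.1 kcal/mol reaction energy in electronic energy between the separate, relaxed molecules of the two sides at ωB97M-V/def2-TZVP//B3LYP-D3(BJ)/def2-SVP in the gas phase. On the energy of the whole step, the blind forecast of -42.0 kcal/mol for the reaction energy in electronic energy between the separate, relaxed molecules of the two sides at ωB97M-V/def2-TZVP//B3LYP-D3(BJ)/def2-SVP in the gas phase was 8.1 kcal/mol too high.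

Which starting point is meant? The two molecules can form a complex on the way to the saddle point, and from that zero the same saddle point shows a barrier of 11.9 kcal/mol in electronic energy above the complex of the two partners at ωB97M-V/def2-TZVP//B3LYP-D3(BJ)/def2-SVP in the gas phase.

What remains is the level of theory on fixed geometries: keeping the structures of the saddle point and of the minima on both sides as B3LYP-D3(BJ)/def2-SVP gave them, the barrier in electronic energy above the separated molecules in the gas phase is 1.4 kcal/mol at B3LYP-D3(BJ)/def2-SVP, 5.5 kcal/mol at M06-2X/6-31G(d), 9.7 kcal/mol at M06-2X/def2-TZVP, 6.2 kcal/mol at ωB97X-D/6-311+G(d,p) and 6.2 kcal/mol at ωB97M-V/def2-TZVP.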